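The bonds that form and break are read from this step: `[CuH:5]<-1<-2(<-[P](C(C)C)(CC[P:4]1(C(C)C)C(C)C)C(C)C)<-[CH:2](=[CH2:3]2)Cn1sc(n(c1=O)Cc1ccccc1)=O>>[Cu:5]<-1(<-[P](C(C)C)(CC[P:4]1(C(C)C)C(C)C)C(C)C)[C@@H:2]([CH3:3])Cn1sc(=O)n(Cc2ccccc2)c1=O`. As drawn, C3-H5 forms, and Cu5-H5 and Cu5-C3 break. As drawn, the step is an insertion of an alkene into a copper-hydrogen bond that leaves copper on the inner carbon. At the start Cu5 bears bis(diisopropylphosphino)ethane. The same metal also holds H5 as a hydride and grips the alkene C2-C3 side-on. C2 bears a methylene group that leads to a thiadiazolidinedione ring. The ring nitrogen bonded to that methylene is also bonded to sulfur, and carbonyl groups flank the other ring nitrogen, which carries a benzyl group. In the final form C2 is a defined stereocentre bonded to Cu5, C3, its own hydrogen and the methylene group, and C3 has become a methyl group that includes the former H5. Structures and energies rest on a neural network potential named OrbMol v2; OrbMol v2 imitates ωB97M-V/def2-TZVPD, and a small network trained at that level on like steps corrected geometries and energies alike. The drawing leaves some matters open. Which carbon takes the metal, and was the alternative followed? The direction of addition was set by the drawing and not found by the calculation, and the direction with Cu5 on C3 is not told here. Does another part of the molecule compete with the alkene? No other reactive group of the molecule was tried. Which spin state applies? All three points were computed with paired spins, as a singlet. Where does H5 stand along its path to C3? C3-H5 is 1.71 Å at the top of the barrier and 1.09 Å in the final form. Cu5-H5 moves from 1.58 Å in the starting form to 1.60 Å at the top of the barrier. When does C3 let go of the metal? Cu5-C3 measures 2.08 Å at the top of the barrier, against 2.10 Å in the starting form and 2.92 Å in the final form. How does the alkene carbon pair respond? At the top of the barrier C2-C3 comes to 1.42 Å; it is 1.37 Å in the starting form and 1.53 Å in the final form. What holds the metal at the end of the step? In the final form Cu5-C2 reads 2.01 Å. Cu5-P4 moves from 2.30 Å at the top of the barrier to 2.33 Å in the final form. What energy does the passage from start to end take? The measure is gas-phase electronic energy, from the starting form. The insertion passes over a 5.4 kcal/mol barrier. A single initial conformer stands behind the barrier. The step ends 21.3 kcal/mol below its start. The final form then faces a barrier that comes to 26.7 kcal/mol for the way back. Electronic energies include no zero-point energy, and a hydrogen moves in this step.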